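`CC(=O)/[CH:6]=[N+:5](/C)[O-:7].C[Se][CH:3]=[CH2:4]>>C[Se][C@H:3]1[O:7][N:5](C)[C@H:6](C(C)=O)[CH2:4]1`

`CC(=O)/[CH:6]=[N+:5](/C)[O-:7].N#CC[CH:3]=[CH2:4]>>CC(=O)[C@@H:6]1[N:5](C)[O:7][C@@H:3](CC#N)[CH2:4]1`

The two reactions shown share their class: either one, taken from left to right as drawn, is a 1,3-dipolar cycloaddition of a nitrone to an alkene.

The single change between the two structures is the group on C3: the methylseleno member carries a methylseleno group there, the cyanomethyl member a cyanomethyl group. On the left-hand side of each reaction stand two molecules. One is the same nitrone in both members, with C6 double-bonded to N5, a positive formal charge on N5, a negative formal charge on O7, and an acetyl group on C6. The other is a terminal alkene, with C3 double-bonded to the methylene end C4. On the right-hand side of each reaction stands one molecule, a neutral five-membered ring of C3, O7, N5, C6 and C4. In both members the right-hand side has two bonds that the left-hand side lacks: C6-C4 is a new bond, and O7-C3 is a new bond. C6-N5 drops to a single bond, C4-C3 drops to a single bond, and the formal charges on N5 and O7 are gone. On both sides the changed group stands on C3, an atom whose bonds change. In the methylseleno member selenium is bonded directly to C3, and a methyl group stands on selenium. In the cyanomethyl member a methylene carbon is bonded to C3, and the cyano group stands on that carbon, one atom removed from C3.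

Lower means further towards the negative; at 1.0 kcal/mol or less apart, two reaction energies are too close to call; either member's reaction energy is a difference between the separate, relaxed molecules of the two sides: right-hand side less left-hand side; the structures of reactants and products were optimised once, in the gas phase, and both media use them; the level B3LYP-D3(BJ)/def2-SVP and electronic energy are common to the four reaction energies.

The reaction energies in the gas phase are -28.9 kcal/mol (the methylseleno member) and -30.3 kcal/mol (the cyanomethyl member): a difference of 1.4 kcal/mol, and the cyanomethyl member lies lower.

In a conductor-like polarizable continuum model of acetonitrile the reaction energy of the methylseleno member is -25.1 kcal/mol and that of the cyanomethyl member -26.7 kcal/mol: a difference of 1.6 kcal/mol, and the cyanomethyl member lies lower.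

Subtracting the methylseleno member's reaction energy from the cyanomethyl member's gives the energy of a formal exchange: the cyanomethyl member's reaction forwards, the methylseleno member's backwards.

The methylseleno member's reaction energy shifts by +3.8 kcal/mol between the gas phase and the conductor-like model of acetonitrile; the cyanomethyl member's shifts by +3.6 kcal/mol; the difference reads -1.4 kcal/mol in the gas phase and -1.6 kcal/mol in the conductor-like model of acetonitrile and so changes by 0.2 kcal/mol.

In this class, where 286 pairs of 353 reactions are counted, a pair's difference changes by a median of 0.7 kcal/mol, against 3.9 kcal/mol for a reaction energy alone, both as sizes; in eight pairs out of ten the change is 1.4 kcal/mol or less; ranking is possible in the gas phase for 195 pairs: in the conductor-like model of acetonitrile the ranking comes out the same in 161, opposite in none, too close to call in 34; this pair was itself counted.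

If a further pair from the class is to be judged, the difference in the gas phase is kept as the estimate in the conductor-like model of acetonitrile, with 1.4 kcal/mol either way covering eight cases out of ten; of the 195 ranked pairs the ranking survives in 161; one reaction energy alone shifts by 3.9 kcal/mol in the median, at least double the 0.7 kcal/mol of a difference; the accuracy of the continuum model is not what these counts test.

For this pair the rule is off by 0.2 kcal/mol, a miss within the 1.4 kcal/mol that covers eight pairs in ten; and the cyanomethyl member keeps the lower reaction energy from the gas phase to the conductor-like model of acetonitrile.

How often such an estimate holds was counted on some computed cases of the class; for further cases it may hold less often.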